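In the reaction as drawn, `FC(F)(F)[C:2]([CH:6]=[CH2:9])=[CH2:3].C[N:5]=[O:7]>>C[N:5]1[CH2:9][CH:6]=[C:2](C(F)(F)F)[CH2:3][O:7]1`, a trifluoromethyl group sits on C2 of a chain of four carbons and a methyl group sits on N5. The step drawn here, read from left to right, is a hetero-Diels-Alder reaction of a diene with a heterodienophile. The diene is `[CH2:9]=[CH:6][C:2](=[CH2:3])C(F)(F)F`: its chain runs C3, C2, C6, C9, with double bonds C2-C3 and C9-C6 joined through the single bond C6-C2. Its two ends, C3 and C9, are methylene ends, each bearing two hydrogens and no other group. C2 and C6 are the inner carbons of the chain: C2 bears the trifluoromethyl group and no hydrogen, and C6 bears one hydrogen. The trifluoromethyl group therefore stands next to C3 and two bonds from C9. The heterodienophile is `C[N:5]=[O:7]`, with a double bond between N5 and O7. N5 bears the methyl group, and O7 bears no substituent. The methyl group and the trifluoromethyl group take part in none of the bond changes. The two ends of the diene pair with the two atoms of the heterodienophile: C9 with N5, and C3 with O7. Two bonds form in the same step, C9-N5 and C3-O7. C2-C3 drops to a single bond, C9-C6 drops to a single bond, and N5-O7 drops to a single bond. C6-C2 rises to a double bond. The transition state is exo, and at this saddle point the reacting atoms form a ring of six atoms. The product, `C[N:5]1[CH2:9][CH:6]=[C:2](C(F)(F)F)[CH2:3][O:7]1`, holds a new six-membered ring in which N5 now bears C9 and O7 bears C3. Gas phase, electronic energies, barriers from the separated molecules; the geometries come from B3LYP-D3(BJ)/def2-SVP. Between M06-2X/def2-TZVP and ωB97M-V/def2-TZVP this step's barrier moves by +0.3 kcal/mol: from 20.6 kcal/mol to 20.9 kcal/mol. The 638 steps of its class computed alike show -0.2 kcal/mol in the median for that change, eight of ten between -1.2 kcal/mol and +0.8 kcal/mol: this step lies inside that span. The class's median move, -0.2 kcal/mol, is small: what counts on a next step of this class computed alike is the allowance: the barrier at M06-2X/def2-TZVP with the median added came within 1.0 kcal/mol of the barrier at ωB97M-V/def2-TZVP in eight of ten or more of these steps. For this step too the sum came within the allowance: 20.4 kcal/mol, 0.5 kcal/mol from its barrier at ωB97M-V/def2-TZVP.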